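`COC(=O)[N-:6]/[N+:9](C)=[N:7]/C.C[Se][CH:3]=[CH2:1]>>COC(=O)[N:6]1[N:9](C)[N:7](C)[C@@H:3]([Se]C)[CH2:1]1`

`COC(=O)[N-:6]/[N+:9](C)=[N:7]/C.COC(=O)[CH:3]=[CH2:1]>>COC(=O)[N:6]1[N:9](C)[N:7](C)[C@H:3](C(=O)OC)[CH2:1]1`

The two reactions shown share their class: either one, taken from left to right as drawn, is a 1,3-dipolar cycloaddition of an azimine to an alkene.

The single change between the two drawings is on the alkene: the methylseleno member carries a methylseleno group where the methoxycarbonyl member carries a methoxycarbonyl group. On the left-hand side, both members start from the same azimine, a chain of three nitrogens: N6, N9 and N7. As drawn, N6 bears the formal negative charge, N9 bears the formal positive charge, and N9 is double-bonded to N7. Its partner in each member is an alkene with C3 double-bonded to C1, where C1 is a methylene end and C3 bears the changed group.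

The right-hand side of each member is one neutral molecule, a saturated five-membered ring of three nitrogens and two carbons. That ring has two bonds the left-hand side lacks: N7-C3 and N6-C1. N7-N9 drops to a single bond, and C3-C1 drops to a single bond. The two formal charges of the azimine are gone, and C3 is drawn with a defined configuration.

The changed group stands directly on an atom whose bonds change. On the left-hand side it is bonded to C3 of the alkene, and on the right-hand side it is bonded to C3 of the ring, between N7 and C1. In the methylseleno member, selenium is the atom attached to C3; in the methoxycarbonyl member, the carbonyl carbon is.

A difference of 1.0 kcal/mol or less is too close to call; above that, the lower reaction energy is the more negative or less positive one; right-hand side less left-hand side, taken between the separate, relaxed molecules of the two sides: that is either member's reaction energy; the structures of reactants and products were optimised once, in the gas phase, and both media use them; the reaction energies compared are electronic ones, from the single level B3LYP-D3(BJ)/def2-SVP. In the gas phase the methylseleno member shows a reaction energy of -46.5 kcal/mol, the methoxycarbonyl member one of -41.9 kcal/mol; the two differ by 4.6 kcal/mol, with the methylseleno member the lower. In a conductor-like polarizable continuum model of acetonitrile the reaction energy of the methylseleno member is -39.7 kcal/mol and that of the methoxycarbonyl member -36.2 kcal/mol: the methylseleno member is lower in reaction energy by 3.5 kcal/mol. The difference, the methoxycarbonyl member's reaction energy less the methylseleno member's, is what a formal exchange would cost or give: the methoxycarbonyl member's reaction forwards together with the methylseleno member's backwards. Putting the conductor-like model of acetonitrile in place of the gas phase shifts the methylseleno member's reaction energy by +6.8 kcal/mol and the methoxycarbonyl member's by +5.7 kcal/mol; the difference reads +4.6 kcal/mol in the gas phase and +3.5 kcal/mol in the conductor-like model of acetonitrile and so changes by 1.1 kcal/mol. Within the class (289 counted pairs from 214 reactions), a pair's difference changes by a median of 1.0 kcal/mol, against 6.1 kcal/mol for a reaction energy alone, both as sizes; in eight pairs out of ten the change is 1.7 kcal/mol or less; of 224 pairs with a lower member in the gas phase, that member is still the lower in the conductor-like model of acetonitrile in 193, the other one in 1, and the call is too close in 30; this pair was itself counted. If the pair is a new one of this class, the difference in the conductor-like model of acetonitrile can be put equal to the one in the gas phase, a rule that is off by 1.7 kcal/mol or less eight times out of ten; the ranking is kept in 193 of 224 ranked pairs; the 1.0 kcal/mol of a difference compares with 6.1 kcal/mol for a reaction energy on its own: at least double; whether the continuum model is right in itself, these counts do not say. For this pair the rule is off by 1.1 kcal/mol, a miss within the 1.7 kcal/mol that covers eight pairs in ten; the ranking is the same both times: the methylseleno member lies lower in the gas phase and in the conductor-like model of acetonitrile.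

How often such an estimate holds was counted on some computed cases of the class; for further cases it may hold less often.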